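`C[Si](C)(C)[C:7]1=[CH:3][C@H:5]([SiH3:2])[CH:8]=[CH:4]1`

The bonds to be made and broken, Si2-C8 and Si2-C5, sit in this reaction: `C[Si](C)(C)[C:7]1=[CH:3][C@H:5]([SiH3:2])[CH:8]=[CH:4]1>>C[Si](C)(C)[C:7]1=[CH:4][C@@H:8]([SiH3:2])[CH:5]=[CH:3]1`. The step drawn here, read from left to right, is a [1,5]-sigmatropic shift of a silyl group around a cyclopentadiene ring.

The reactant, for my notes: one five-membered carbon ring, running C7, C3, C5, C8, C4 and back to C7. Double bonds are drawn between C7 and C3 and between C8 and C4. C5 is the one saturated ring carbon. It carries a hydrogen and the silyl group, whose silicon is Si2 with its three hydrogens, and it is a stereocentre. C3, C8 and C4 carry one hydrogen each. C7 carries no hydrogen; its substituent is a trimethylsilyl group, and that second silicon is not one of the reacting atoms. C7 is bonded to C3 and C4 and to neither C5 nor C8. C5 and C8 are direct neighbours, joined by a single bond on both sides of the drawing.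

Now the changes. Si2-C8 forms and Si2-C5 breaks, so the silyl group ends up on the neighbouring ring carbon. C5-C3 rises to a double bond and C4-C7 rises to a double bond. C8-C4 drops to a single bond and C7-C3 drops to a single bond. New in the product is a saturated C8 bearing a hydrogen and the silyl group, while C5 now bears its hydrogen alone. Read without the labels, the two structures have one connectivity and opposite handedness at the saturated ring carbon: the product as drawn is the mirror image of the reactant.

Electronic energies in the gas phase, barriers from the reactant at its lowest located minimum; both levels on geometries from B3LYP-D3(BJ)/def2-SVP. This step's barrier reads 14.9 kcal/mol at B3LYP/def2-SVP and 14.2 kcal/mol at B3LYP-D3(BJ)/def2-SVP, a move by -0.7 kcal/mol. Over 212 steps of the class, computed alike, that change has a median of -0.4 kcal/mol; its middle eight tenths run from -1.1 kcal/mol to +0.4 kcal/mol: this step lies inside that span. Between B3LYP/def2-SVP and B3LYP-D3(BJ)/def2-SVP the class's median move is small, -0.4 kcal/mol: on a next step of this class computed alike it is the allowance that counts: 0.8 kcal/mol around the barrier at B3LYP/def2-SVP with the median added, as in eight of ten or more of these steps. Tried on this step: 14.5 kcal/mol expected, 14.2 kcal/mol found at B3LYP-D3(BJ)/def2-SVP: off by 0.3 kcal/mol, inside the allowance.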